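Given `n1c[n:1]c2n(nnc2c1Nc1ccc(N)cc1)Cc1ccccc1Cl.[CH3:5][Br:7]>>c12[n+:1](cnc(Nc3ccc(cc3)N)c2nnn1Cc1c(Cl)cccc1)[CH3:5].[Br-:7]`, the forecaster reasoned that two neutral molecules would become a cation and an anion.

As drawn, the step is a displacement of halide from an alkyl halide by the ring nitrogen of a pyridine-type heteroarene. In the drawing, N1 is a ring nitrogen and C5 is the methyl carbon of the bromomethane. N1-C5 forms and C5-Br7 breaks, and the product side shows a cation and a bromide ion.

How high should the barrier be? The forecaster reasoned that only the mutual attraction of the opposite charges and the polarizability of the large substrate could stabilize them. It reasoned that the fused triazole and the second ring nitrogen would reduce the basicity of N1. The forecaster argued that the anilino group with its para amino group should push density into the ring and largely offset that deactivation. The forecaster thought that this group could spread the positive charge over a long polarizable stretch of the molecule. The forecaster assumed that weak attraction between the substrate and the bromomethane would lower the apparent barrier.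

What should the two changing bonds look like at the transition state? The forecaster reasoned that charge separation would demand strong stretching of C5-Br7 there. The forecaster expected N1-C5 to be fairly short at that point but clearly longer than a finished bond.

Both energies and geometries were computed with the neural network potential OrbMol v2. The measure is gas-phase electronic energy, from the isolated molecules, save where noted.

How high is the barrier for the step as drawn? The computation returns a 28.9 kcal/mol barrier. The blind forecast of 21.0 kcal/mol for the barrier turned out 7.9 kcal/mol too low. The path began from a single starting conformer.

How far have the two bonds changed at the transition state? Charges and Wiberg bond orders come from GFN2-xTB. The saddle point shows N1-C5 with a bond order of 0.40 at the saddle alongside C5-Br7 with a bond order of 0.53.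

How is charge shared between the two molecules at that point? The substrate has given up charge at the transition state, and the bromomethane has taken up charge at the saddle point.

Now the new bond, N1-C5. The product shows N1-C5 at 1.48 Å in the path's last minimum, and the optimised structure shows N1-C5 measuring 1.91 Å at the saddle point. The forecast of 2.00 Å for N1-C5 turned out 0.09 Å too long.

The remaining question is the breaking bond, C5-Br7. The reactant shows C5-Br7 at 1.94 Å at the start of the path, and the saddle point has C5-Br7 measuring 2.49 Å in the transition state. The guess of 2.42 Å for C5-Br7 turned out 0.07 Å too short. The potential was fitted to ωB97M-V with def2-TZVPD.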